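`COC(=O)[N-:4][N+:2](C)=[CH2:9].FC(F)(F)OC[C:5]#[CH:1]>>COC(=O)[N:4]1[N:2](C)[CH2:9][CH:1]=[C:5]1COC(F)(F)F`

`CCC(=O)[N-:4][N+:2](C)=[CH2:9].FC(F)(F)OC[C:5]#[CH:1]>>CCC(=O)[N:4]1[N:2](C)[CH2:9][CH:1]=[C:5]1COC(F)(F)F`

The pair shown is made of two reactions of a single class: each time, from left to right as drawn, a 1,3-dipolar cycloaddition of an azomethine imine to an alkyne.

The methoxy member and the ethyl member start from the same alkyne, a terminal one: C1 is the open end, and C5 carries a methylene that leads through an oxygen to a trifluoromethyl group. On the left-hand side of each reaction, this alkyne stands beside an azomethine imine, a chain of three atoms. C9 is a methylene end, double-bonded to N2, which carries a methyl group and the formal positive charge. N2 is bonded to N4, which carries the formal negative charge and an acyl group.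

The right-hand side of each reaction is one neutral molecule with a five-membered ring, and two nitrogens sit next to each other in that ring. Two bonds are new in both members: C9-C1 and N4-C5. C9-N2 drops to a single bond. C1-C5, a triple bond on the left, is a double bond on the right. The formal charges on N2 and N4 are gone.

The one changed group sits on the carbonyl carbon attached to N4: a methoxy group in the methoxy member, an ethyl group in the ethyl member. On both sides of each reaction, that carbonyl carbon is next to N4, an atom whose bonds change, and the changed group is one atom further off.

Both reaction energies are defined alike: the difference between the separate, relaxed molecules of the two sides, with the left-hand side subtracted; at neither level is a structure relaxed again: reactants and products stand as optimised at B3LYP-D3(BJ)/def2-SVP; lower means more negative or less positive, and a lower member is named only where the two differ by more than 1.0 kcal/mol; what is compared throughout is the electronic reaction energy in the gas phase.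

Taken at B3LYP/def2-SVP, the reaction energy is -64.3 kcal/mol in the methoxy member's case and -60.5 kcal/mol in the ethyl member's; the methoxy member's reaction energy is the lower of the two, by 3.8 kcal/mol.

At B3LYP-D3(BJ)/def2-SVP, -71.9 kcal/mol is computed as the reaction energy of the methoxy member, -69.0 kcal/mol as that of the ethyl member; the difference comes to 2.9 kcal/mol, and the lower value belongs to the methoxy member.

The difference, the ethyl member's reaction energy less the methoxy member's, is itself a reaction energy: that of a formal exchange, the ethyl member's reaction run forwards and the methoxy member's run backwards.

Putting B3LYP-D3(BJ)/def2-SVP in place of B3LYP/def2-SVP shifts the methoxy member's reaction energy by -7.6 kcal/mol and the ethyl member's by -8.5 kcal/mol; that takes the difference from +3.8 kcal/mol to +2.9 kcal/mol: a change of 0.9 kcal/mol.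

The count for this class covers 263 pairs built from 257 reactions: this change of level shifts a reaction energy by 7.6 kcal/mol and the difference within a pair by 0.6 kcal/mol, median sizes; in eight pairs out of ten the difference changes by at most 0.9 kcal/mol; of 214 pairs with a lower member at B3LYP/def2-SVP, that member is still the lower at B3LYP-D3(BJ)/def2-SVP in 193, the other one in none, and the call is too close in 21; this pair is one of the pairs counted for the class.

If a further pair from the class is to be judged, take the difference at B3LYP-D3(BJ)/def2-SVP to be its value at B3LYP/def2-SVP: within 0.9 kcal/mol of that value eight times out of ten; of the 214 ranked pairs the ranking survives in 193; a difference changes by 0.6 kcal/mol in the median, a reaction energy on its own shifts by 7.6 kcal/mol: at least twice as much; the 0.9 kcal/mol reflects how the differences scatter, not how accurate either level is.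

This pair's own difference changes by 0.9 kcal/mol between the two settings, within the rule's 0.9 kcal/mol; and the methoxy member keeps the lower reaction energy from B3LYP/def2-SVP to B3LYP-D3(BJ)/def2-SVP.

How often such an estimate holds was counted on some computed cases of the class; for further cases it may hold less often.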